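Five atoms make up the ring in which the bonds change in `C[C:3]#[N+:9][O-:8].COC(=O)[C:2]1=[CH:4]C(=O)C=CC1=O>>COC(=O)[C@:2]12C(=O)C=CC(=O)[C@H:4]1[O:8][N:9]=[C:3]2C`: C3, N9 and O8 from the smaller molecule, C2 and C4 from the larger one. The smaller molecule is acetonitrile oxide, an open chain of C3, N9 and O8, with a methyl group on C3, a positive formal charge on N9 and a negative one on O8. The larger molecule is a benzoquinone: a six-membered carbon ring with two ketone carbonyls opposite each other and a double bond between C2 and C4. C2 carries a methyl ester group and has one ketone carbonyl carbon as its ring neighbour. C4 carries a hydrogen and has the other ketone carbonyl carbon as its ring neighbour. Two bonds form: C3-C2 joins the carbon of the chain to the ring carbon with the ester group, and O8-C4 joins the oxygen of the chain to the ring carbon with the hydrogen. C2-C4 drops to a single bond, and C3-N9 drops from a triple to a double bond. The product has a new five-membered ring with no formal charges on it, and that ring shares C2-C4 with the six-membered ring. C2 now has four carbon neighbours, and C4 now bears O8 beside its hydrogen.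

For this reaction's class there is a card (the numbers of one class's reactions, counted together), made from 35 reactions that we computed ourselves; as drawn, each is a 1,3-dipolar cycloaddition of a nitrile oxide to an alkene; all of them pair a nitrile oxide with a 2-substituted 1,4-benzoquinone; their size: 14 to 18 non-hydrogen atoms in all. At ωB97M-V/def2-TZVP//B3LYP-D3(BJ)/def2-SVP in the gas phase, all energies are electronic; a barrier counts from the separated molecules. The card's barriers: median 8.8 kcal/mol; eight in ten from 6.0 kcal/mol to 11.1 kcal/mol. Estimating each member by the median of all the others gives a mean absolute error of 1.9 kcal/mol, and 57% of the members come out within two kcal/mol. The card's estimate for this reaction, made without it, comes to 8.8 kcal/mol. This reaction's calculated barrier is 5.8 kcal/mol. This reaction's barrier falls under the lower end of the span of eight of ten of the card's barriers. The estimate missed by 3.0 kcal/mol, too high; that is larger than the card's mean error of 1.9 kcal/mol. At the saddle point, C3-C2 measures 2.09 Å to 2.20 Å in eight of ten of the card's reactions, 2.14 Å by the card's estimate and 2.20 Å in the calculation; O8-C4 measures 2.16 Å to 2.37 Å in eight of ten of the card's reactions, 2.26 Å by the card's estimate and 2.09 Å in the calculation.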